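Let us start with what is drawn. Here is the first reaction on the board: `O=[N+]([O-])c1ccc(/[C:9]([CH:8]=[CH2:7])=[CH:6]/[CH:10]=[CH:4]\[CH3:3])cc1>>O=[N+]([O-])c1ccc([C:9](=[CH:8]/[CH3:7])/[CH:6]=[CH:10]\[CH:4]=[CH2:3])cc1`. The 4-nitrophenyl group sits on C9. Its counterpart is `[CH2:7]=[CH:8]/[C:9](=[CH:6]\[CH:10]=[CH:4]/[CH3:3])C(=O)OCC`, with the ethoxycarbonyl group, an ester group, on that same carbon, and the chain is otherwise the same. H3 starts on the methyl carbon C3 and ends on the methylene carbon C7. So H3-C3 breaks and H3-C7 forms. C3-C4, C10-C6 and C9-C8 each rise to a double bond, and C4-C10, C6-C9 and C8-C7 each drop to a single bond. H3 attaches to neither C9 nor C8 in either drawing. The varied group stands inside the chain: C8 lies between C9 and C7, while C6, C10 and C4 lie between C9 and C3.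

What would one expect from these drawings alone? The forecaster pictured the whole carbon framework carrying one spread-out system at the transition state. It reasoned that a conjugating acceptor on an internal carbon could pull density out of that system. The forecaster judged that the ester group would couple directly into it. It expected the 4-nitrophenyl group to act only through its benzene ring. It expected that ring to twist partly out of the chain plane between its neighbours on C9. That twist should dilute its help. The forecaster concluded that the ester member would have the lower barrier. It reasoned that both groups should stabilize reactant and transition state in similar measure, and it expected the gap between the barriers to stay in check on that account.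

Barriers are counted from the reactant at its lowest located minimum; unless something else is named they are given in electronic energy, in the gas phase, at ωB97M-V/def2-TZVP//B3LYP-D3(BJ)/def2-SVP. On the order of the two members, the blind forecast that the ethoxycarbonyl member would have the lower barrier holds: the barrier in electronic energy above the reactant at its lowest located minimum at ωB97M-V/def2-TZVP//B3LYP-D3(BJ)/def2-SVP in the gas phase for the 4-nitrophenyl member, 27.7 kcal/mol, is higher than that for the ethoxycarbonyl member, 25.8 kcal/mol. The blind forecast of 1.5 kcal/mol for the gap by which the ethoxycarbonyl member would lie below the other, both barriers taken in electronic energy above the reactant at its lowest located minimum at ωB97M-V/def2-TZVP//B3LYP-D3(BJ)/def2-SVP in the gas phase, came out 0.4 kcal/mol too small, which counts as a hit. With the one group on C9 exchanged, the barrier in electronic energy above the reactant at its lowest located minimum at ωB97M-V/def2-TZVP//B3LYP-D3(BJ)/def2-SVP in the gas phase of the 4-nitrophenyl member lies 1.9 kcal/mol above that of the ethoxycarbonyl member.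

Now we stay with the atoms and look at each transition state in turn. By bond order is meant the Wiberg bond order in the IAO basis, by charge the IAO charge, at B3LYP-D3(BJ)/def2-SVP. The bond to ask about is H3-C7, at the end beside C8, and with it H3-C3, the bond that H3 leaves. We take the ethoxycarbonyl member and put the pair on the board. H3-C3 and H3-C7 are about equally far along at the transition state of the ethoxycarbonyl member. Now the same pair in the 4-nitrophenyl member. At the transition state of the 4-nitrophenyl member, H3-C3 and H3-C7 are about equally far along. Along the path, the transition state is central in both members. Then we look at the rest of what happens around H3, C3 and C7, and at how evenly the bonds change. The two members are about the same in the mean share of their change in bond order that the two forming and breaking bonds have made, the charge on H3, the charge on C3, the charge on C7 and the synchronicity, all at the transition state.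

Where does the step end? In each product the group on C9 stands on the double bond C9-C8. The reaction energy in electronic energy between the separate, relaxed molecules of the two sides at ωB97M-V/def2-TZVP//B3LYP-D3(BJ)/def2-SVP in the gas phase for the ethoxycarbonyl member, -2.1 kcal/mol, is lower than that for the 4-nitrophenyl member, 0.7 kcal/mol.

How do the barriers look with the method that made the geometries? We write down a barrier of 21.7 kcal/mol in electronic energy above the reactant at its lowest located minimum at B3LYP-D3(BJ)/def2-SVP in the gas phase for the 4-nitrophenyl member. Next to it we write a barrier of 20.7 kcal/mol in electronic energy above the reactant at its lowest located minimum at B3LYP-D3(BJ)/def2-SVP in the gas phase for the ethoxycarbonyl member.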